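Let us put on the board what has to change. In `C/[CH:2]=[N+:3](/C)[O-:9].COC(=O)C[C:8](C)=[CH2:7]>>COC(=O)C[C@:8]1(C)[O:9][N:3](C)[C@H:2](C)[CH2:7]1` two bonds form, C2-C7 and O9-C8. C2-N3 drops to a single bond, and C7-C8 drops to a single bond. The step drawn here, read from left to right, is a 1,3-dipolar cycloaddition of a nitrone to an alkene.

Look at the left side. C2 carries a methyl group and is double-bonded to N3. N3 carries its own methyl group and O9, with the positive charge on N3 and the negative charge on O9. On the alkene, C7 is a methylene end, and C8 carries a methyl group and a methylene link to the ester group. On the right, C2, N3, O9, C8 and C7 make a five-membered ring.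

Between these two ends we look at one saddle point, of endo shape. It and the minima on both sides were optimised at B3LYP-D3(BJ)/def2-SVP, and every other level on our board is a single point on those geometries. Two questions stay open. How high is the barrier at each level? And how far does the number differ from one level to the next? Let us fix the convention: the setting, unless another is named: electronic energy, B3LYP-D3(BJ)/def2-SVP, the gas phase, with a barrier measured from the separated molecules.

We take the differences before the barriers themselves. Our next level keeps the name of the functional and changes the basis set. With B3LYP-D3(BJ)/def2-SVP as the reference, B3LYP-D3(BJ)/def2-TZVP//B3LYP-D3(BJ)/def2-SVP gives a barrier, counted from the separated molecules, that is 7.8 kcal/mol higher, in electronic energy in the gas phase. Now the basis set stays and the name of the functional changes. With B3LYP-D3(BJ)/def2-SVP as the reference, ωB97M-V/def2-TZVP//B3LYP-D3(BJ)/def2-SVP gives a barrier, counted from the separated molecules, that is 7.2 kcal/mol higher, in electronic energy in the gas phase. Next we change the basis set as well, and the name of the functional once again. With B3LYP-D3(BJ)/def2-SVP as the reference, ωB97X-D/6-311+G(d,p)//B3LYP-D3(BJ)/def2-SVP gives a barrier, counted from the separated molecules, that is 7.5 kcal/mol higher, in electronic energy in the gas phase. We keep that basis set and write down one last functional. With B3LYP-D3(BJ)/def2-SVP as the reference, M06-2X/6-311+G(d,p)//B3LYP-D3(BJ)/def2-SVP gives a barrier, counted from the separated molecules, that is 5.5 kcal/mol higher, in electronic energy in the gas phase.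

Now the barriers, in that same order, starting from the reference. The calculation gives a 6.5 kcal/mol barrier in electronic energy above the separated molecules at B3LYP-D3(BJ)/def2-SVP in the gas phase. Beside it we write a 14.3 kcal/mol barrier in electronic energy above the separated molecules at B3LYP-D3(BJ)/def2-TZVP//B3LYP-D3(BJ)/def2-SVP in the gas phase. The next line carries a 13.7 kcal/mol barrier in electronic energy above the separated molecules at ωB97M-V/def2-TZVP//B3LYP-D3(BJ)/def2-SVP in the gas phase. Under that stands a 14.0 kcal/mol barrier in electronic energy above the separated molecules at ωB97X-D/6-311+G(d,p)//B3LYP-D3(BJ)/def2-SVP in the gas phase. The column closes with a 12.0 kcal/mol barrier in electronic energy above the separated molecules at M06-2X/6-311+G(d,p)//B3LYP-D3(BJ)/def2-SVP in the gas phase.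

How far apart do the two sides of the step lie, level by level? The reference column opens with a reaction energy that comes to -35.0 kcal/mol in electronic energy between the separate, relaxed molecules of the two sides at B3LYP-D3(BJ)/def2-SVP in the gas phase. Beside it we write a reaction energy that comes to -25.8 kcal/mol in electronic energy between the separate, relaxed molecules of the two sides at B3LYP-D3(BJ)/def2-TZVP//B3LYP-D3(BJ)/def2-SVP in the gas phase. The next line carries a reaction energy that comes to -37.8 kcal/mol in electronic energy between the separate, relaxed molecules of the two sides at ωB97M-V/def2-TZVP//B3LYP-D3(BJ)/def2-SVP in the gas phase. Under that stands a reaction energy that comes to -35.4 kcal/mol in electronic energy between the separate, relaxed molecules of the two sides at ωB97X-D/6-311+G(d,p)//B3LYP-D3(BJ)/def2-SVP in the gas phase. The board closes with a reaction energy that comes to -38.4 kcal/mol in electronic energy between the separate, relaxed molecules of the two sides at M06-2X/6-311+G(d,p)//B3LYP-D3(BJ)/def2-SVP in the gas phase.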